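Start at the reactant end of the path, before any bond has started to change, with the whole reaction written out as a chemist at the bench draws it: `C[C@@:9]1(C(F)F)[CH2:5][O:2][C:4]1=O>>C[C:9](C(F)F)=[C:4]=O.[CH2:5]=[O:2]`. The step drawn here, read from left to right, is a [2+2] cycloreversion of a beta-lactone to a ketene and a carbonyl compound.

The starting material is `C[C@@:9]1(C(F)F)[CH2:5][O:2][C:4]1=O`. It holds one ring, and that ring has four members: three carbons and one oxygen. Walk round it from the quaternary carbon C9 and you meet the methylene carbon C5, then the ring oxygen O2, then the carbonyl carbon C4, which is bonded back to C9. C4 and O2 make up the ester group of the lactone, and C4 carries the carbonyl oxygen outside the ring.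

Now look at what stands on each of these four atoms. C9 bears a methyl group and a difluoromethyl group and has no hydrogen. With C5 and C4 as its other two partners, it is a stereocentre as drawn. C5 bears two hydrogens and nothing else. O2 has no partners beyond its two ring neighbours. C4 has no hydrogen. The two fluorines stand on the carbon next to C9, and that carbon also keeps one hydrogen of its own, so neither fluorine is on an atom of the ring.

Two bonds break: C9-C5 and O2-C4. They lie across the ring from each other and share no atom. The other two ring bonds stay in place, and each gains a bond order: C9-C4 rises to a double bond, and C5-O2 rises to a double bond. No bond forms between atoms that were apart in the starting material.

One molecule therefore gives two. The first fragment is the ketene `C[C:9](C(F)F)=[C:4]=O`, in which C9 keeps its methyl and difluoromethyl groups and C4 keeps its carbonyl oxygen. C9 has three partners in this molecule, so the ketene has no stereocentre. The second fragment is formaldehyde, `[CH2:5]=[O:2]`, made of C5 with its two hydrogens and O2. Four of the five carbons of the starting material end up in the ketene, and the fifth, C5, leaves in the formaldehyde.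

How far a bond has come means the share that it has made of its change in Wiberg bond order between the path's two ends; energies are electronic, at B3LYP-D3(BJ)/def2-SVP, in the gas phase, counted from the minimum at the reactant end of the path. 60.4 kcal/mol is the barrier, +31.2 kcal/mol the reaction energy. The saddle point in numbers: C9-C5 2.24 Å (bond order 0.33) and O2-C4 1.88 Å (bond order 0.36). On the mean the two breaking bonds have come 66% of their way at the saddle point; the 143 steps of its class computed alike show a median of 62%, eight of ten between 55% and 68%: this step lies inside that span. Up to a reaction energy of +25.4 kcal/mol, their median, these steps make up the less uphill half, with saddle points at a median of 57%; the other half at 65%: in this class the bonds have come less far at the saddle points of the less uphill steps; this step is of the more uphill half. The 87 classes computed alike, cut in three by their median reaction energies: in the most downhill third (-107.9 kcal/mol to -31.5 kcal/mol) the classes' saddle points lie at a median of 27%, in the middle third at 39%, in the third at the uphill end (-9.5 kcal/mol to +39.7 kcal/mol) at 51%; this step's class, at +25.4 kcal/mol, is of the last third; for related steps textbooks know this direction, the more downhill the earlier the saddle point, as the Hammond postulate. Eight of ten or more of the steps of this step's class keep within 7 points of its median; allow for as much on a next step of the class; less far the less uphill that next step is.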